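`O=C1CC[N+:4](=[CH2:8])[N-:2]1.O=C(C(F)(F)F)[CH:9]=[CH2:3]>>O=C1CC[N:4]2[CH2:8][C@H:9](C(=O)C(F)(F)F)[CH2:3][N:2]12`

`O=C1CC[N+:4](=[CH2:8])[N-:2]1.C1CC1[CH:9]=[CH2:3]>>O=C1CC[N:4]2[CH2:8][C@H:9](C3CC3)[CH2:3][N:2]12`

The two reactions shown share their class: either one, taken from left to right as drawn, is a 1,3-dipolar cycloaddition of an azomethine imine to an alkene.

The single change between the two structures is the group on C9: a trifluoroacetyl group in the trifluoroacetyl member, a cyclopropyl group in the cyclopropyl member. On the left-hand side of each reaction stand two molecules. One is the same azomethine imine in both members, a five-membered ring in which N2 and N4 are bonded to each other; N2 carries the negative formal charge, N4 the positive one, and N4 is doubly bonded to the exocyclic methylene carbon C8. The other is an alkene with one substituent, its double bond C9-C3 ending in the methylene carbon C3. On the right-hand side of each reaction stands one molecule, with no formal charges. Two bonds are new there: C8-C9 forms and N2-C3 forms. They close a second five-membered ring of N2, N4, C8, C9 and C3, which shares N2 and N4 with the first ring. C8-N4 drops to a single bond, and C9-C3 drops to a single bond. The changed group stands on C9 on both sides, directly on an atom whose bonds change: on an alkene carbon at the left, on a ring carbon between C8 and C3 at the right. In the trifluoroacetyl member, the atom bound to C9 is the group's carbonyl carbon, with the oxygen and the trifluoromethyl group one bond beyond it. In the cyclopropyl member, the atom bound to C9 is a carbon of the three-membered ring, with the other two ring carbons one bond beyond it.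

Either member's reaction energy is a difference between the separate, relaxed molecules of the two sides: right-hand side less left-hand side; structures are not part of the comparison: reactants and products are those optimised at B3LYP-D3(BJ)/def2-SVP for both levels; only the level changes; the reaction energies stay electronic and in the gas phase; a difference of 1.0 kcal/mol or less is too close to call; above that, the lower reaction energy is the more negative or less positive one.

The trifluoroacetyl member's reaction energy at B3LYP-D3(BJ)/def2-SVP amounts to -41.7 kcal/mol, the cyclopropyl member's to -41.8 kcal/mol: a difference of 0.1 kcal/mol, too close to call.

At B3LYP-D3(BJ)/def2-TZVP the reaction energy of the trifluoroacetyl member is -32.3 kcal/mol and that of the cyclopropyl member -33.5 kcal/mol: a difference of 1.2 kcal/mol, and the cyclopropyl member lies lower.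

Subtracting the trifluoroacetyl member's reaction energy from the cyclopropyl member's gives the energy of a formal exchange: the cyclopropyl member's reaction forwards, the trifluoroacetyl member's backwards.

From B3LYP-D3(BJ)/def2-SVP to B3LYP-D3(BJ)/def2-TZVP, +9.4 kcal/mol is the shift of the trifluoroacetyl member's reaction energy and +8.3 kcal/mol that of the cyclopropyl member's; the difference was -0.1 kcal/mol and becomes -1.2 kcal/mol: a change of 1.1 kcal/mol.

The count for this class covers 113 pairs built from 146 reactions: by size, reaction energies shift by 8.8 kcal/mol in the median and differences change by 0.5 kcal/mol; eight in ten differences change by no more than 0.9 kcal/mol; a lower member is named at B3LYP-D3(BJ)/def2-SVP in 82 pairs; at B3LYP-D3(BJ)/def2-TZVP that member stays lower in 74, gives way in none, and the call is too close in 8; this pair was itself counted.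

If a further pair from the class is to be judged, take the difference as it stands at B3LYP-D3(BJ)/def2-SVP and use that value at B3LYP-D3(BJ)/def2-TZVP: eight pairs out of ten stay within 0.9 kcal/mol; the ranking is kept in 74 of 82 ranked pairs; one reaction energy alone shifts by 8.8 kcal/mol in the median, at least double the 0.5 kcal/mol of a difference; agreement between the two settings is counted; the accuracy of either level is a separate matter.

Held against that rule, this pair's difference changes by 1.1 kcal/mol, outside the rule's 0.9 kcal/mol; no ranking can be given at B3LYP-D3(BJ)/def2-SVP; at B3LYP-D3(BJ)/def2-TZVP the cyclopropyl member is the lower.

How often such an estimate holds was counted on some computed cases of the class; for further cases it may hold less often.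

With the geometries unchanged, a better level, ωB97M-V/def2-TZVP, gives reaction energies of -44.2 kcal/mol for the trifluoroacetyl member and -44.5 kcal/mol for the cyclopropyl member.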